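`N/[CH:2]=[C:10](/O)C[C:1](=O)[OH:3]>>N[C@@H:2]([OH:3])[C@:10]1(O)C[C:1]1=O` is the first reaction, and `[H]/N=[CH:7]/OC[C:8](N)=[O:9]>>[H]/N=[C:7]1/OC[C@@H:8](N)[O:9]1` is the second reaction. Do the barriers of the hydroxyl shift from an acid carbon onto an enol carbon, which closes a three-membered ring, and of the hydrogen shift from an imine carbon onto an amide carbon, which closes a five-membered ring, lie close to each other at both ends of the series of energies, from the electronic energy to the free energy?

The reactant of the first reaction is an open chain of four carbons. At one end stands C2, which bears an amino group and a hydrogen and is doubly bonded to C10. C10 bears a hydroxyl group and is joined to a methylene carbon, and the methylene carbon is joined to C1, the carbon of a carboxylic acid group. The carbon-carbon double bond is at once an enol and an enamine, and the acid group stands two bonds away from C10. O3 is the hydroxyl oxygen of the acid group; C1 also holds the carbonyl oxygen, which stays on it in the product. Two bonds form and one breaks: C1-O3 breaks, C1-C10 forms and C2-O3 forms. The C10-C2 double bond drops to a single bond. O3 takes its hydrogen along, and the hydroxyl group that stood on C1 stands on C2 in the product. The reacting atoms C1, C10, C2 and O3 form a ring of four atoms at the transition state. In the product C2 is a saturated carbon with four different neighbours: the amino nitrogen, O3, a hydrogen and C10. C10 is saturated as well and holds its own hydroxyl group, C2, the methylene carbon and C1. The methylene carbon, C10 and C1 make up a three-membered ring, a cyclopropanone with its carbonyl on C1. The acid group and the carbon-carbon double bond are gone, and the ring and two stereocentres, at C2 and C10, are new. Seven bonds to hydrogen are drawn in this reactant: two on the amino nitrogen, one on C2, one on the enol oxygen, one on O3 and two on the methylene carbon. The product shows the same seven.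

The reactant of the second reaction is an open chain as well, with an oxygen in it. C7 stands at one end: it bears H7, is doubly bonded to an imine nitrogen that carries a hydrogen of its own, and is singly bonded to the chain oxygen. That oxygen is joined to a methylene carbon, and the methylene carbon to C8, the carbon of a primary amide group, which holds an amino group and the doubly bonded O9. Two bonds form and one breaks here too: C7-H7 breaks, C8-H7 forms and O9-C7 forms. The C8-O9 double bond drops to a single bond. H7 thereby moves from C7 to C8, from one end of the chain to the other, and O9 becomes bonded to C7. The reacting atoms C7, H7, C8 and O9 form a ring of four atoms at the transition state. In the product C7, the chain oxygen, the methylene carbon, C8 and O9 make up a five-membered ring with two ring oxygens, both on C7. The imine stays on C7, outside the ring, and C7 now bears no hydrogen. C8 is saturated, with the amino nitrogen, the former H7, O9 and the methylene carbon around it, and it is the one stereocentre of the product. The amide carbonyl is gone, and the ring is new. Six bonds to hydrogen are drawn in this reactant: one on the imine nitrogen, H7 on C7, two on the methylene carbon and two on the amino nitrogen. Six stand in the product too, with the former H7 on C8.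

Set side by side, the two drawings share a plan: each reactant is one open chain, each product holds one ring, and each change forms two bonds, breaks one and turns one double bond into a single bond. In much else they part. The atom that moves is an oxygen with its hydrogen in the first reaction and a hydrogen in the second reaction. The double bond that gives way joins two carbons in the first reaction and a carbon and an oxygen in the second reaction. The new ring is all carbon in the first reaction and holds two oxygens in the second reaction.

Read off the two drawings, in the second reaction a hydrogen is among the atoms whose bonds form or break, in the first reaction none is; both start from one molecule and end as one; the two are paired because their electronic barriers lie within 5.0 kcal/mol, their heavy atoms within three, they share no molecule and are not of one class. Each barrier is counted from the minimum at the reactant end of the path; all stand at ωB97M-V/def2-TZVP on geometries from B3LYP-D3(BJ)/def2-SVP in the gas phase. Temperature 298.15 K; zero-point and thermal terms from a frequency calculation at B3LYP-D3(BJ)/def2-SVP. The first reaction's barrier in kcal/mol: electronic energy 82.7; with zero-point energy 80.5; enthalpy 80.0; free energy (harmonic, 1 atm) 81.9; free energy (low modes after Grimme, 1 M) 81.4. For the second reaction, in kcal/mol: 83.5 in electronic energy, 79.8 with zero-point energy, 79.1 as an enthalpy, 81.3 as a free energy (harmonic, 1 atm), 80.8 as a free energy (low modes after Grimme, 1 M). A move of the standard state from 1 atm to 1 M changes neither free-energy barrier: one species goes in and one saddle point comes out in each reaction. What is left of the last step once the standard state is set aside, -0.5 in the first reaction and -0.5 kcal/mol in the second, is the low modes' treatment after Grimme.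

The two barriers lie within 1.0 kcal/mol of each other at both ends of the series, in electronic energy and in free energy (low modes after Grimme, 1 M). Zero-point energy changes the first reaction's barrier less the second's by +1.5, the step to enthalpy by +0.2, the step to free energy by -0.3 and the last step by 0.0 kcal/mol: +1.4 kcal/mol in all, from -0.8 kcal/mol in electronic energy to +0.6 kcal/mol in free energy (low modes after Grimme, 1 M); a plus raises the first reaction's barrier against the second's. The largest of the four parts is that of zero-point energy; that step leads in 74 of every 100 pairs of this kind (a hydrogen at the changing bonds in one reaction alone; both from one molecule to one) drawn as this one is, computed alike, in which one step leads at all. Zero-point energy shifts the second reaction's barrier by -3.7 and the first reaction's by -2.2 kcal/mol; 1.5 kcal/mol lies between the two steps, and the lower one is the second reaction's.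

In the second reaction as drawn, C7-H7 breaks at the imine carbon, at the other end of the open chain from the amide group. Above 2,500 cm-1 the first reaction has seven modes in the reactant and seven at the saddle point, the second six and five; in both the first count equals the number of bonds to hydrogen atoms; in the second reaction one bond to hydrogen breaks, C7-H7, and one such mode is missing at the saddle point; in the first reaction none breaks and none is missing. For the hydroxyl shift and the hydrogen shift in turn, the modes above 2,500 cm-1 move the first reaction's barrier by +0.8 and the second's by -4.2 kcal/mol: the second reaction's part is the lower by 5.0 kcal/mol; all other modes together move the first's by -3.0 and the second's by +0.5 kcal/mol. With the hydrogen shift set beside the hydroxyl shift, in this pair, as in 79 of 100 of its kind, the lower zero-point step is that of the reaction with a hydrogen among the atoms whose bonds form or break; here every pair of the kind is counted, whichever step leads, and only the two zero-point steps are compared. Stretches of bonds to hydrogen make up the modes above 2,500 cm-1; the second reaction's saddle point has one such stretch fewer than the reactant, that of the bond to hydrogen that breaks, and that stretch's zero-point energy comes off the barrier; of the 5.0 kcal/mol that the modes above 2,500 cm-1 put between the two zero-point steps, all other modes together take back 3.5 kcal/mol.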